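Which bonds, named by their labelled atoms, have to be made and broken in `N#CC[N:4]=[N+:7]=[N-:5].C/[CH:2]=[CH:1]\CO>>C[C@H:2]1[N:4](CC#N)[N:7]=[N:5][C@H:1]1CO`? As drawn, from left to right, this step is a 1,3-dipolar cycloaddition of an azide to an alkene.

Two bonds form: N4-C2 and N5-C1. No bond breaks. N4-N7 drops to a single bond, and C2-C1 drops to a single bond. N7-N5 is drawn as a double bond on both sides of the arrow.

What does the azide bring to these bonds? It offers a chain of three nitrogen atoms, N4, N7 and N5, joined by two double bonds as drawn. The formal plus charge stands on N7, the middle atom, and the formal minus charge on N5, the terminal atom. N4, the other end of the chain, has no formal charge and bears the cyanomethyl group, a methylene carbon that carries the cyano group.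

What does the alkene bring? It is a small alcohol with one carbon-carbon double bond, between C2 and C1, drawn cis. C2 bears a methyl group and one hydrogen. C1 bears a hydroxymethyl group and one hydrogen.

Which end of the azide meets which alkene carbon? N4, with the cyanomethyl group, joins C2, the methyl-bearing carbon, and N5 joins C1, the carbon with the hydroxymethyl group.

What is new in the product? A ring closes through N4, N7, N5, C1 and C2, and the formal charges of the azide are gone. N4 is a neutral nitrogen with three single bonds, and C1 and C2 are each a stereocentre.

Both barriers are electronic energies in the gas phase, counted from the separated molecules, on geometries from B3LYP-D3(BJ)/def2-SVP. -7.6 kcal/mol: by so much this step's barrier moves from B3LYP/def2-SVP, 16.8 kcal/mol, to B3LYP-D3(BJ)/def2-SVP, 9.2 kcal/mol. For that change the class's median is -7.8 kcal/mol over 443 steps computed alike; eight of ten lie between -9.4 kcal/mol and -6.3 kcal/mol; this step lies inside that span. The barrier at B3LYP/def2-SVP with the class's median added came within 1.6 kcal/mol of the barrier at B3LYP-D3(BJ)/def2-SVP in eight of ten or more of these steps: allow for as much on a next step of the class. For this step the sum is 9.0 kcal/mol and the barrier at B3LYP-D3(BJ)/def2-SVP 9.2 kcal/mol: 0.2 kcal/mol apart, within the allowance.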